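`C[C:3](=[O:4])/[C:5](N)=[C:1](\C)N`

Which bonds have to be made and broken among C1, C3, C5 and O4 in `C[C:3](=[O:4])/[C:5](N)=[C:1](\C)N>>C[C@@:3]12[O:4][C@:5]1(N)[C@@:1]2(C)N`? In this step a carbon-carbon bond forms, a carbon-oxygen bond forms, a carbon-carbon double bond becomes a single bond and a carbon-oxygen double bond becomes a single bond; the steps of its class, steps that start from one molecule, taken from a public data set and computed anew, all share this pattern of bonds between the same elements. The class takes in which changing bonds share an atom and leaves out all else in a structure; in size the members go up to 9 non-hydrogen atoms.

What is the starting molecule? It is an open chain of five carbons, with the double bond C5-C1 next to the carbonyl group C3-O4. C1 bears a methyl group and an amino group. C5 bears an amino group and the acetyl group, whose carbonyl carbon is C3 and whose oxygen is O4. C3 bears the second methyl group of the chain.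

Which bonds change? Two bonds form, C3-C1 and C5-O4. No bond breaks outright. C5-C1 drops to a single bond, and C3-O4 drops to a single bond.

Which atoms take part at the saddle point? There the reacting atoms C3, C1, C5 and O4 form a ring of four atoms.

What is new in the product? It has two three-membered rings that share the edge between C3 and C5: one of three carbons, C1, C3 and C5, and one that holds O4. Beside its ring bonds, C1 now bears a methyl group and an amino group, C3 a methyl group and C5 an amino group. O4 is a ring oxygen with two single bonds to carbon.

The two barriers told here count from the minimum at the reactant end of the path; in this class one molecule passes through the saddle point; all at B3LYP-D3(BJ)/def2-SVP in the gas phase, the geometries and harmonic frequencies too. At absolute zero the vibrations still hold energy, the zero-point energy; its change up to the saddle point corrects the electronic barrier. The electronic barrier of this step, 82.9 kcal/mol, becomes 81.4 kcal/mol with zero-point energy: the correction amounts to -1.5 kcal/mol. Among 107 steps of this class the correction runs from -2.5 kcal/mol to -1.0 kcal/mol in four cases of five, with -1.6 kcal/mol as its median; the step told here lies inside that range. For a further step of the class: its electronic barrier less 1.6 kcal/mol, margin 0.9 kcal/mol: enough in at least four of five counted steps. What the median correction gives here, 81.3 kcal/mol, misses the computed 81.4 kcal/mol by 0.1 kcal/mol: inside the margin.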